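Start with what sits where. One partner is `c1ccc([C:6]#[N+:1][S-:4])cc1`: a phenyl ring on C6, then N1, then S4 at the end of the chain with nothing on it. N1 carries a formal plus charge and S4 a formal minus charge, and C6-N1 is drawn as a triple bond. The other partner is `c1coc([CH:2]=[CH2:3])n1`: an oxazole ring hangs on C2 through the ring carbon that stands between oxygen and nitrogen, and C3 is a bare methylene end. So each molecule has one end with a ring on it and one end without: C6 and S4 on the chain, C2 and C3 on the double bond.

Two ends can meet two ends, and that gives a fork. On one branch the ring-bearing end of the double bond goes to the ring-bearing end of the chain: `c1ccc([C:6]#[N+:1][S-:4])cc1.c1coc([CH:2]=[CH2:3])n1>>c1ccc([C:6]2=[N:1][S:4][CH2:3][C@H:2]2c2ncco2)cc1`. Here C6-C2 forms and S4-C3 forms, and the carbon with the oxazole ends up bonded to C6, the carbon with the phenyl. This is the substituted carbon at carbon path, the carbon path for short. On the other branch the alkene lies the other way round: `c1ccc([C:6]#[N+:1][S-:4])cc1.c1coc([CH:2]=[CH2:3])n1>>c1ccc([C:6]2=[N:1][S:4][C@@H:2](c3ncco3)[CH2:3]2)cc1`. Here C6-C3 forms and S4-C2 forms, and the carbon with the oxazole ends up bonded to sulfur. This is the substituted carbon at sulfur path, the sulfur path for short. On both branches C2-C3 drops to a single bond, and C6-N1 is drawn as a double bond in the product.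

Each product is a five-membered ring with sulfur bonded to nitrogen. Walk round the ring from the carbon path: C6, N1, S4, C3, C2 and back to C6. Walk round the ring from the sulfur path: C6, N1, S4, C2, C3 and back to C6. The phenyl and oxazole rings are drawn unchanged on both branches.

What would someone guess from the drawing alone? The forecaster reasoned that the carbon path would put two aryl rings close to each other at the forming bond. It reasoned that the sulfur path would pair C2 with the bare S4 and C3 with C6. The forecaster argued that the oxazole ring should help C2 carry partial positive or radical character. It thought that sulfur would be the softer end of the chain and that such charge on C2 would sit best on the bond to sulfur. The forecaster expected that the sulfur path would have the lower barrier.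

Unless the sentence names something else, read every energy as electronic energy at ωB97M-V/def2-TZVP on geometries from B3LYP-D3(BJ)/def2-SVP in the gas phase and every barrier as measured from the separated molecules. The blind forecast that the substituted carbon at sulfur path would have the lower barrier does not hold: the barrier in electronic energy above the separated molecules at ωB97M-V/def2-TZVP//B3LYP-D3(BJ)/def2-SVP in the gas phase on the substituted carbon at carbon path, 6.9 kcal/mol, and that on the substituted carbon at sulfur path, 7.2 kcal/mol, are about the same.

Taken as a gap between the two branches, the barrier in electronic energy above the separated molecules at ωB97M-V/def2-TZVP//B3LYP-D3(BJ)/def2-SVP in the gas phase of the substituted carbon at sulfur path and that of the substituted carbon at carbon path lie 0.3 kcal/mol apart, which counts as about the same. The substituted carbon at carbon path and the substituted carbon at sulfur path lie too close to name a winner.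

That leaves the transition states themselves. How far have the new bonds come at each saddle point, and where does the charge sit? By bond order is meant the Wiberg bond order in the IAO basis, by charge the IAO charge, at B3LYP-D3(BJ)/def2-SVP. The transition state is early in both paths.

Take the pair of new bonds on each branch in turn. C6-C2 stands at 29% of its change in bond order at the transition state of the substituted carbon at carbon path, and S4-C3 stands at 37% of its change in bond order. Over on the other branch, with the oxazole-bearing carbon going to sulfur, C6-C3 stands at 29% of its change in bond order at the transition state of the substituted carbon at sulfur path, and S4-C2 stands at 20% of its change in bond order.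

Now the atoms at the two ends of the chain. For the phenyl-bearing carbon, the charge on C6 at the transition state of the substituted carbon at carbon path, 0.12 e, and that at the transition state of the substituted carbon at sulfur path, 0.12 e, are about the same. For the sulfur end, the charge on S4 at the transition state of the substituted carbon at carbon path, 0.09 e, is more positive than that at the transition state of the substituted carbon at sulfur path, 0.03 e.

On the alkene side, the carbon path shows C2 with a charge of -0.20 e at the transition state of the substituted carbon at carbon path and C3 with a charge of -0.27 e. The sulfur path shows C2 with a charge of -0.15 e at the transition state of the substituted carbon at sulfur path and C3 with a charge of -0.29 e.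

Then the two ring products, each set against the separate starting molecules. The reaction energy in electronic energy between the separate, relaxed molecules of the two sides at ωB97M-V/def2-TZVP//B3LYP-D3(BJ)/def2-SVP in the gas phase on the substituted carbon at sulfur path, -50.1 kcal/mol, is lower than that on the substituted carbon at carbon path, -48.8 kcal/mol.

For another reading of the two barriers, the barrier in electronic energy above the separated molecules at B3LYP-D3(BJ)/def2-SVP in the gas phase on the substituted carbon at carbon path, 2.7 kcal/mol, and that on the substituted carbon at sulfur path, 2.1 kcal/mol, are about the same.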